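How can I tell two paths apart when they start from the same diene and alkene and end in the same ring?

Start with what they share. Both paths begin from the same two molecules: `CC[C:2]([CH:8]=[CH2:6])=[CH2:9]`, a diene with an ethyl group on C2, and `N#C/[CH:4]=[CH:1]/C#N`, an alkene with a cyano group on each of C4 and C1. Both end in `CC[C:2]1=[CH:8][CH2:6][C@@H:4](C#N)[C@H:1](C#N)[CH2:9]1`, a six-membered ring that carries the ethyl group on C2 and the cyano groups on C4 and C1.

Now read the bonds off the drawings. The methylene end C6 of the diene meets C4 of the alkene, and the methylene end C9 meets C1, so two new bonds form: C6-C4 and C9-C1. Inside the diene, C6-C8 drops to a single bond, C2-C9 drops to a single bond, and C8-C2 rises to a double bond. In the alkene, C4-C1 drops to a single bond. All of this happens in the same step on each path, and at the transition state the reacting atoms form a ring of six atoms.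

The fork, then, lies elsewhere than in the list of bonds. Path 1 and path 2 make and break the same ones. Each has a transition state of its own. You can follow the new bonds by length and by bond order, and by bond order is meant the Wiberg bond order in the IAO basis, at B3LYP-D3(BJ)/def2-SVP. That leaves three open questions. How long are C6-C4 and C9-C1 at each transition state? How far have they come? And what barrier does each path have?

Take path 1. Its optimised structure shows C6-C4 at 2.25 Å and C9-C1 at 2.27 Å at the transition state of path 1. C9-C1 and C6-C4 are about equally far along at the transition state of path 1. Turning to bond orders, the two forming bonds have made 34% of their change in bond order on average at the transition state of path 1. The same structure has a synchronicity of 0.99 at the transition state of path 1.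

Now path 2, with the same two bonds to inspect. In the calculation, C6-C4 at the transition state of path 2, 2.33 Å, is longer than C9-C1, 2.21 Å. Turning to bond orders on this path, the two forming bonds have made 34% of their change in bond order on average at the transition state of path 2. The same structure has a synchronicity of 0.92 at the transition state of path 2.

With both structures in view, we can take up the third question, and it needs a convention. Here barriers are counted from the separated molecules; unless something else is named they are given in electronic energy, in the gas phase, at ωB97M-V/def2-TZVP//B3LYP-D3(BJ)/def2-SVP. Set the two paths side by side: the barrier in electronic energy above the separated molecules at ωB97M-V/def2-TZVP//B3LYP-D3(BJ)/def2-SVP in the gas phase on path 1, 14.9 kcal/mol, and that on path 2, 14.9 kcal/mol, are about the same. Put as a gap, the barrier in electronic energy above the separated molecules at ωB97M-V/def2-TZVP//B3LYP-D3(BJ)/def2-SVP in the gas phase of path 2 and that of path 1 lie 0.0 kcal/mol apart, which counts as about the same. Path 2 and path 1 lie too close to name a winner.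

What, then, differs between the two transition states? Take one question at a time, and begin with the bond from C6 to C4: C6-C4 at the transition state of path 1, 2.25 Å, is shorter than that bond at the transition state of path 2, 2.33 Å. Next comes the bond from C9 to C1: C9-C1 at the transition state of path 1, 2.27 Å, is longer than that bond at the transition state of path 2, 2.21 Å. And how do the two paths stand on progress in bond order? The mean share of their change in bond order that the two forming bonds have made at the transition state of path 1, 34%, and that at the transition state of path 2, 34%, are about the same. What about synchronicity? The synchronicity at the transition state of path 1, 0.99, is larger than that at the transition state of path 2, 0.92. Where does each transition state lie along its path? The transition state is early in both paths.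

Two comparisons of energy remain. The whole reaction, from one side to the other, comes out like this: the reaction energy in electronic energy between the separate, relaxed molecules of the two sides at ωB97M-V/def2-TZVP//B3LYP-D3(BJ)/def2-SVP in the gas phase on path 1, -50.6 kcal/mol, and that on path 2, -50.6 kcal/mol, are about the same. A second pair of barriers remains for you to set beside the first: the barrier in electronic energy above the separated molecules at B3LYP-D3(BJ)/def2-SVP in the gas phase on path 1, 8.6 kcal/mol, and that on path 2, 8.9 kcal/mol, are about the same.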